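`COC(=O)[N-:1]/[N+:8](C)=[N:7]/C.FC(F)(F)[C:5]#[CH:4]>>COC(=O)[N:1]1[N:8](C)[N:7](C)[CH:4]=[C:5]1C(F)(F)F`

`C/[N:7]=[N+:8](\C)[N-:1]C.FC(F)(F)[C:5]#[CH:4]>>C[N:7]1[N:8](C)[N:1](C)[C:5](C(F)(F)F)=[CH:4]1`

One class holds both reactions shown: taken from left to right as drawn, either one is a 1,3-dipolar cycloaddition of an azimine to an alkyne.

Both members share one alkyne on the left-hand side, in which C4 carries hydrogen, C5 carries the trifluoromethyl group, and C4-C5 is a triple bond. Both also share the chain of three nitrogen atoms in the azimine, with methyl groups on N7 and N8, a double bond N7-N8, a formal positive charge on N8 and a formal negative charge on N1.

The right-hand side of each reaction is one molecule containing a ring of five atoms: N1, N8, N7, C4 and C5. Two bonds are new there: N7-C4 forms and N1-C5 forms. C5, with its trifluoromethyl group, is thereby bonded to N1, and C4, with its hydrogen, to N7. N7-N8 drops to a single bond, C4-C5 is a double bond in the ring, and the formal charges on N8 and N1 are gone.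

The one changed group is the substituent on N1. The methoxycarbonyl member has a methoxycarbonyl group there, bonded through its carbonyl carbon; the methyl member has a methyl group. On the left-hand side this group sits on the terminal, negatively charged nitrogen, an atom at which a new bond forms. On the right-hand side it sits on the same atom, now a ring nitrogen bonded to N8 and C5, and so directly on an atom whose bonds have changed.

Lower means further towards the negative; at 1.0 kcal/mol or less apart, two reaction energies are too close to call; the four numbers rest on the structures optimised in the gas phase; what is compared throughout is the electronic reaction energy at B3LYP-D3(BJ)/def2-SVP; a reaction energy is, for both members, the difference between the separate, relaxed molecules of the two sides, left-hand side subtracted from right-hand side.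

The methoxycarbonyl member has a reaction energy of -68.8 kcal/mol in the gas phase, the methyl member one of -61.2 kcal/mol, so that the methoxycarbonyl member lies 7.6 kcal/mol lower.

In a conductor-like polarizable continuum model of acetonitrile the methoxycarbonyl member shows a reaction energy of -61.7 kcal/mol, the methyl member one of -56.6 kcal/mol; the methoxycarbonyl member's reaction energy is the lower of the two, by 5.1 kcal/mol.

On paper, the methyl member's reaction forwards and the methoxycarbonyl member's backwards add up to an exchange, whose energy is the methyl member's reaction energy less the methoxycarbonyl member's.

The shifts from the gas phase to the conductor-like model of acetonitrile are +7.1 kcal/mol (the methoxycarbonyl member) and +4.6 kcal/mol (the methyl member); the difference between the two changes by 2.5 kcal/mol, from +7.6 kcal/mol to +5.1 kcal/mol.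

In this class, where 570 pairs of 377 reactions are counted, the median shift of a reaction energy is 6.7 kcal/mol in size, the median change of a difference 1.4 kcal/mol; eight in ten differences change by 3.1 kcal/mol or less; 447 pairs can be ranked in the gas phase, and in the conductor-like model of acetonitrile the ranking is unchanged in 399, reversed in 4 and lost, as too close, in 44; this pair is part of that count.

If a further pair from the class is to be judged, the difference in the gas phase serves as the estimate in the conductor-like model of acetonitrile, to within 3.1 kcal/mol eight times out of ten; in 399 of the 447 ranked pairs the lower member stays the same; single reaction energies are shifted at least twice as much, 6.7 kcal/mol against 1.4 kcal/mol in the median; what is measured is the change of medium, not the error of the continuum model.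

For this pair the rule is off by 2.5 kcal/mol, a miss within the 3.1 kcal/mol that covers eight pairs in ten; the ranking is the same both times: the methoxycarbonyl member lies lower in the gas phase and in the conductor-like model of acetonitrile.

How often such an estimate holds was counted on some computed cases of the class; for further cases it may hold less often.

On the same geometries the more reliable ωB97M-V/def2-TZVP gives gas-phase reaction energies of -66.4 kcal/mol for the methoxycarbonyl member and -60.1 kcal/mol for the methyl member.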